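A forecaster working blind could see the two structures, the bonds that change, the level and the medium, and could see no number of the calculation. The reaction is `C[N:9]=[C:7]=Nc1cccc(F)c1.C[C:1](=[O:2])[OH:5]>>C[NH:9]/[C:7](=N/c1cccc(F)c1)[O:2][C:1](C)=[O:5]`. The step drawn here, read from left to right, is an addition of a carboxylic acid to a carbodiimide over a ring of six, giving the O-acylisourea. Partner A is `C[N:9]=[C:7]=Nc1cccc(F)c1`, which bears C7 and N9, and partner B is `C[C:1](=[O:2])[OH:5]`, which bears C1, O2, O5 and H5. In partner A, C7 stands between N9, which carries a methyl group, and a second nitrogen, which carries the fluorinated aryl ring. In partner B, C1 bears a methyl group, O2 as the carbonyl oxygen and O5 as the hydroxyl oxygen, and H5 is bonded to O5. As drawn, N9-H5 forms, C7-O2 forms and O5-H5 breaks. N9-C7 drops to a single bond, O2-C1 drops to a single bond and C1-O5 rises to a double bond. In the product, C7 is bonded to O2 and N9 and is double-bonded to the nitrogen that bears the aryl ring, while O5 is now the carbonyl oxygen on C1.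

The forecaster reasoned that C7 would carry a strong partial positive charge between its two nitrogens. It reasoned that the hydroxyl group on C1 would make the carbonyl oxygen O2 a better nucleophile for that carbon. The forecaster pictured the proton transfer and the carbon-oxygen bond formation happening together in one cyclic transition state. It argued that a neutral cyclic path of this kind would need no charged intermediate. The forecaster thought that the aryl group would draw electron density from the carbodiimide and activate C7 further. It concluded that these features should hold the barrier down. The forecaster judged that breaking the cumulated double bond and rehybridizing C7 should cost energy before the new bond paid it back. It expected the carbon-oxygen bond to be only partly formed at the transition state. It expected the proton to be in clear transit between O5 and N9 at that point, with O5-H5 already stretched. A transition state near the middle of the path would follow from all this, neither very early nor very late.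

Energies enter from here on. Unless something else is named, an energy here is an electronic energy with zero-point energy at ωB97M-V/def2-TZVP on geometries from B3LYP-D3(BJ)/def2-SVP in the gas phase, and a barrier is counted from the separated molecules. The frontier orbitals of the separate partners offer a starting point. Going from partner A to partner B, the calculation has a gap of 6.4 eV from the HOMO of partner A to the LUMO of partner B at B3LYP-D3(BJ)/def2-SVP. The opposite pairing comes with a gap of 6.6 eV from the HOMO of partner B to the LUMO of partner A at B3LYP-D3(BJ)/def2-SVP. Over the whole step there is a reaction energy of -16.8 kcal/mol in electronic energy with zero-point energy between the separate, relaxed molecules of the two sides at ωB97M-V/def2-TZVP//B3LYP-D3(BJ)/def2-SVP in the gas phase.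

What does it cost to bring the two partners into the shape they have at the saddle point? The electronic distortion energy of partner A at B3LYP-D3(BJ)/def2-SVP in the gas phase, 17.6 kcal/mol, is smaller than that of partner B, 31.5 kcal/mol. Set against this stands an electronic interaction energy of -47.0 kcal/mol between the two distorted partners at the transition state at B3LYP-D3(BJ)/def2-SVP in the gas phase. How high is the climb? One figure for it is a barrier of 2.0 kcal/mol in electronic energy above the separated molecules at B3LYP-D3(BJ)/def2-SVP in the gas phase. The second figure is a barrier of 7.6 kcal/mol in electronic energy with zero-point energy above the separated molecules at ωB97M-V/def2-TZVP//B3LYP-D3(BJ)/def2-SVP in the gas phase. The blind forecast of 17.0 kcal/mol for the barrier in electronic energy with zero-point energy above the separated molecules at ωB97M-V/def2-TZVP//B3LYP-D3(BJ)/def2-SVP in the gas phase lies 9.4 kcal/mol over the calculated value.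

Now the geometry of the saddle point, bond by bond. For the proton's arrival, the path ends with N9-H5 measuring 1.02 Å at the product end of the path. The optimised structure has N9-H5 measuring 1.22 Å at the transition state. The forecast of 1.35 Å for N9-H5 is 0.13 Å longer than the calculated value. The carbon-oxygen bond is the other new one. Its final value is C7-O2 measuring 1.40 Å at the product end of the path, and the saddle point has C7-O2 measuring 2.07 Å at the transition state. The forecast of 1.85 Å for C7-O2 is 0.22 Å shorter than the calculated value. The breaking bond starts from O5-H5 measuring 0.99 Å at the reactant end of the path and reaches O5-H5 measuring 1.27 Å at the transition state.

The motion across the saddle point comes next, and the transition state has a single imaginary frequency of 888i cm-1. O5-H5 makes up 54% of the stretching of the three forming and breaking bonds in the imaginary mode, and N9-H5 makes up 44% of the stretching of the three forming and breaking bonds in the imaginary mode. Beside these, C7-O2 makes up 2% of the stretching of the three forming and breaking bonds in the imaginary mode. The path runs in one stage, and along the path O5-H5 and N9-H5 change together.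

How far has each bond come? That question needs a measure of its own. Bond orders are Wiberg bond orders in the IAO basis and charges are IAO charges, at B3LYP-D3(BJ)/def2-SVP. The transition state has an N9-H5 bond order of 0.50 at the transition state, an O5-H5 bond order of 0.37 and a C7-O2 bond order of 0.25. In the heavy-atom framework it has an N9-C7 bond order of 1.53, an O2-C1 bond order of 1.46 and a C1-O5 bond order of 1.41. On the scale of each bond's own change, N9-H5 stands at 53% of its change in bond order, and O5-H5 stands at 53% of its change in bond order. Beside these, C7-O2 stands at 26% of its change in bond order. The three forming and breaking bonds have made 44% of their change in bond order on average. The blind forecast that the transition state would be central holds: this is a central transition state.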